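`C[C:9]1=[CH:2]CC[CH:7]=[CH:5]1.C1COC([CH:4]=[O:1])O1`

On the ring diene a methyl group sits on C9, and C9 stands next to C2, one end of the diene. The other end, C7, carries a hydrogen and has a ring methylene as neighbour. On the aldehyde, the carbonyl carbon C4 carries a five-membered ring with two oxygens, attached through the ring carbon between them.

The two molecules react as drawn: `C[C:9]1=[CH:2]CC[CH:7]=[CH:5]1.C1COC([CH:4]=[O:1])O1>>C[C:9]1=[CH:5][C@@H:7]2CC[C@H:2]1[O:1][C@H:4]2C1OCCO1`.

As drawn, from left to right, this step is a hetero-Diels-Alder reaction of a diene with a heterodienophile.

Which bonds change? Two bonds form, C7-C4 and C2-O1. C4-O1 drops to a single bond. C7-C5 drops to a single bond. C9-C2 drops to a single bond. C5-C9 rises to a double bond. At the transition state, which is exo, the reacting atoms form a ring of six atoms.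

What should such a step cost? The forecaster judged the aldehyde to be only an ordinary electrophile. It reasoned that the two oxygens of the attached ring would withdraw mildly and offer no conjugation. The forecaster expected no help from a catalyst or from strong polarization. It expected some help from the locked ring of the diene.

What should it release? The forecaster reasoned that swapping the carbonyl pi bond and a carbon-carbon pi bond for two sigma bonds would pay. It thought the strong carbonyl pi bond and the lost conjugation would keep the gain short of an all-carbon cycloaddition.

How high is the saddle point? For the energies from here on, unless the sentence names something else, read every energy as electronic energy at ωB97M-V/def2-TZVP on geometries from B3LYP-D3(BJ)/def2-SVP in the gas phase and every barrier as measured from the separated molecules. The calculation arrives at a barrier of 20.5 kcal/mol at ωB97M-V/def2-TZVP//B3LYP-D3(BJ)/def2-SVP in the gas phase, in electronic energy, above the separated molecules. The blind forecast of 27.0 kcal/mol for the barrier in electronic energy above the separated molecules at ωB97M-V/def2-TZVP//B3LYP-D3(BJ)/def2-SVP in the gas phase proved 6.5 kcal/mol too high.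

From where else can the climb be counted? The two molecules can meet in a complex, and that minimum carries a barrier of 25.8 kcal/mol at ωB97M-V/def2-TZVP//B3LYP-D3(BJ)/def2-SVP in the gas phase, in electronic energy, above the complex of the two partners.

How far apart do the two zeros lie? Counted from the complex of the two partners the barrier in electronic energy at B3LYP-D3(BJ)/def2-SVP in the gas phase is 8.0 kcal/mol higher than counted from the separated molecules. The depth of the complex is no sharp number here: in a double-zeta basis close partners borrow each other's basis functions, and that lowers both the complex and the transition state by a few kcal/mol against the separated molecules.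

What happens when the structures stay and the method changes? Keeping the structures of the saddle point and of the minima on both sides as B3LYP-D3(BJ)/def2-SVP gave them, the barrier in electronic energy above the separated molecules in the gas phase is 13.5 kcal/mol at B3LYP-D3(BJ)/def2-SVP, 22.9 kcal/mol at B3LYP/6-31G(d), 13.1 kcal/mol at B3LYP-D3(BJ)/6-31G(d), 18.9 kcal/mol at B3LYP-D3(BJ)/def2-TZVP and 20.5 kcal/mol at ωB97M-V/def2-TZVP. Taken one at a time, going from B3LYP-D3(BJ)/def2-SVP to B3LYP/6-31G(d)//B3LYP-D3(BJ)/def2-SVP, in electronic energy in the gas phase, raises the barrier, counted from the separated molecules, by 9.4 kcal/mol. The next comparison is this: going from B3LYP-D3(BJ)/def2-SVP to B3LYP-D3(BJ)/6-31G(d)//B3LYP-D3(BJ)/def2-SVP, in electronic energy in the gas phase, moves the barrier, counted from the separated molecules, by 0.4 kcal/mol: the two values count as about the same. The third step of the comparison runs the same way: going from B3LYP-D3(BJ)/def2-SVP to B3LYP-D3(BJ)/def2-TZVP//B3LYP-D3(BJ)/def2-SVP, in electronic energy in the gas phase, raises the barrier, counted from the separated molecules, by 5.4 kcal/mol.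

The continuum solvents come last. For the polar one, the barrier, counted from the separated molecules, rises by 1.8 kcal/mol on the way from the gas phase into a conductor-like polarizable continuum model of acetonitrile, at B3LYP-D3(BJ)/def2-SVP, in electronic energy, and the barrier, counted from the separated molecules, rises by 2.7 kcal/mol on the way from the gas phase into the SMD (solvation model based on density) continuum model of acetonitrile, at B3LYP-D3(BJ)/def2-SVP, in electronic energy. For the other solvent, the barrier, counted from the separated molecules, rises by 2.1 kcal/mol on the way from the gas phase into the SMD (solvation model based on density) continuum model of toluene, at B3LYP-D3(BJ)/def2-SVP, in electronic energy, and the barrier, counted from the separated molecules, moves by 1.0 kcal/mol on the way from the gas phase into a conductor-like polarizable continuum model of toluene, at B3LYP-D3(BJ)/def2-SVP, in electronic energy: the two values count as about the same.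

Where does the step lead? The step delivers a -17.9 kcal/mol reaction energy at B3LYP-D3(BJ)/def2-SVP in the gas phase, in electronic energy, between the minima at the two ends of the path. The calculation adds a -20.7 kcal/mol reaction energy at ωB97M-V/def2-TZVP//B3LYP-D3(BJ)/def2-SVP in the gas phase, in electronic energy, between the minima at the two ends of the path. It also records a -26.0 kcal/mol reaction energy at ωB97M-V/def2-TZVP//B3LYP-D3(BJ)/def2-SVP in the gas phase, in electronic energy, between the separate, relaxed molecules of the two sides. The blind forecast of -13.0 kcal/mol for the reaction energy in electronic energy between the separate, relaxed molecules of the two sides at ωB97M-V/def2-TZVP//B3LYP-D3(BJ)/def2-SVP in the gas phase proved 13.0 kcal/mol too high.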